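What has to happen to the bonds in `[CH3:3][OH:6].CC(=O)N(C)C(C)(C)[CH:8]=[O:5]>>[CH2:3]=[O:6].CC(=O)N(C)C(C)(C)[CH2:8][OH:5]`, and how high does the calculation put the barrier for it?

H3-C8 and H6-O5 have to be made, and H3-C3 and O6-H6 have to be broken. The step drawn here, read from left to right, is an uncatalysed transfer of two hydrogens from an alcohol to a carbonyl group.

The alcohol is methanol, `[CH3:3][OH:6]`. Its C3 carries three hydrogens, and H3 is one of them; the other two stay on C3 and take no part in the bond changes. O6 links C3 to H6, the hydroxyl hydrogen. Both hydrogens that are passed on therefore come from neighbouring atoms of one small molecule: H3 from carbon, H6 from oxygen.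

The carbonyl partner is the aldehyde `CC(=O)N(C)C(C)(C)[CH:8]=[O:5]`. Its reacting carbon C8 carries one hydrogen of its own, a double bond to O5 and a single bond to a carbon with no hydrogen. That neighbouring carbon bears two methyl groups and the amide nitrogen. The nitrogen in turn bears a methyl group and an acetyl group, whose own carbonyl group stands as drawn on both sides of the arrow.

H3 passes from C3 to C8, and H6 passes from O6 to O5. C3-O6 rises to a double bond, and C8-O5 drops to a single bond. C3 stays joined to O6 on both sides of the arrow, as C8 stays joined to O5.

One product is formaldehyde, `[CH2:3]=[O:6]`, in which C3 bears two hydrogens and a double bond to O6. The other is the alcohol `CC(=O)N(C)C(C)(C)[CH2:8][OH:5]`, in which C8 now bears the former H3 beside its own hydrogen, and O5 bears the former H6.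

Counted from the separated molecules: electronic energies, gas phase, geometries from B3LYP-D3(BJ)/def2-SVP throughout. From M06-2X/def2-TZVP to ωB97M-V/def2-TZVP this step's barrier goes from 29.9 kcal/mol to 31.7 kcal/mol: by +1.8 kcal/mol. For that change the class's median is +1.3 kcal/mol over 123 steps computed alike; eight of ten lie between +1.0 kcal/mol and +1.6 kcal/mol; this step lies over the upper end of that span. A next step of this class computed alike: its barrier at M06-2X/def2-TZVP plus the class's median, give or take 0.3 kcal/mol, is what to expect at ωB97M-V/def2-TZVP: it held in eight of ten or more of these steps. This step's own sum, 31.2 kcal/mol, misses its barrier at ωB97M-V/def2-TZVP by 0.5 kcal/mol: more than the allowance; with nothing added the two barriers lie 1.8 kcal/mol apart; this step is itself among the 123 steps counted.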